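`O=[c:1]1[o:8][c:2](-c2ccccc2)[n:9][n:7]1-c1ccncc1`

The bonds to watch are C2-O8 and N7-C1, and their atom labels stand in `O=[c:1]1[o:8][c:2](-c2ccccc2)[n:9][n:7]1-c1ccncc1>>O=[C:1]=[O:8].c1ccc([C:2]#[N+:9][N-:7]c2ccncc2)cc1`. The step drawn here, read from left to right, is a loss of carbon dioxide from a 1,3,4-oxadiazol-2(3H)-one to a nitrile imine.

The starting material is one neutral molecule built on a five-membered ring, which runs from C1 to O8, C2, N9 and N7 and closes back on C1. C1 is the carbonyl carbon of that ring: it carries an exocyclic oxygen by a double bond and has O8 and N7 as its ring neighbours. C2 carries a phenyl group and is drawn with a double bond to N9. N7 is bonded to N9 and carries a pyridyl group, attached through the pyridine carbon opposite the pyridine nitrogen.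

Two bonds break, C2-O8 and N7-C1, and the ring comes apart into two molecules. On the product side, no pair of atoms is bonded that was unbonded in the ring. One product holds C1, its exocyclic oxygen and O8: this is carbon dioxide, where C1-O8 rises to a double bond. The other product holds C2, N9 and N7 as an open chain, the nitrile imine. Its C2 carries the phenyl group, and C2-N9 is drawn as a triple bond. N9 bears a formal positive charge. N7 bears a formal negative charge and carries the pyridyl group.

Both levels are run on one set of geometries, from B3LYP-D3(BJ)/def2-SVP; by reaction energy is meant the difference between the separate, relaxed molecules of the two sides; the comparison is of electronic energies in the gas phase. For this step the calculation gives a reaction energy of 37.5 kcal/mol at B3LYP/def2-SVP and of 42.7 kcal/mol at B3LYP-D3(BJ)/def2-SVP; that is a shift of +5.2 kcal/mol. Among the 111 steps counted for this class, the median shift is +4.6 kcal/mol and eight of ten fall between +3.9 kcal/mol and +5.1 kcal/mol; this step, one of those counted, lies over that span. For a further step in this class, add 4.6 kcal/mol to its reaction energy at B3LYP/def2-SVP to estimate the one at B3LYP-D3(BJ)/def2-SVP, with a margin of 0.7 kcal/mol, as far as that span reaches from the median; what the margin covers is the shift's spread among the counted steps, not the error of either level. For this step the rule yields 37.5 kcal/mol plus 4.6 kcal/mol, that is 42.1 kcal/mol, where B3LYP-D3(BJ)/def2-SVP gives 42.7 kcal/mol, a gap of 0.6 kcal/mol, inside the margin; since the margin is the span's longer side, a step beyond the end nearer the median can still lie inside it.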